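`CC(C)CC[CH2:9][C:1](=O)[N:3]=[N+:6]=[N-:4]`

Can you walk me through what happens when this acyl azide loses nitrogen, and how high the barrier is?

Let us begin with the groups on the atoms that take part. C1 is a carbonyl carbon: it carries a double bond to oxygen and two single bonds, one to the methylene carbon C9 and one to N3. C9 belongs to an alkyl chain, which runs from it through two further methylene groups to a carbon bearing two methyl groups. The azide group is a row of three nitrogens: N3 is bonded to C1, N6 stands in the middle with a formal positive charge, and N4 stands at the end with a formal negative charge.

Written out, the reaction is `CC(C)CC[CH2:9][C:1](=O)[N:3]=[N+:6]=[N-:4]>>CC(C)CC[CH2:9][N:3]=[C:1]=O.[N:6]#[N:4]`.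

Now compare the two sides atom by atom. On the right, C9 is bonded to N3, so the alkyl chain has passed from carbon to nitrogen. C9 keeps its two hydrogens and its bond to the rest of the chain. The oxygen stays on C1, and C1 now stands between that oxygen and N3 in the isocyanate `CC(C)CC[CH2:9][N:3]=[C:1]=O`. N6 and N4 have left as the nitrogen molecule `[N:6]#[N:4]`. Two bonds break, C9-C1 and N3-N6, and one new bond forms, C9-N3. Both products are drawn with no formal charges, so the plus and minus of the azide group are gone.

The calculation treats all of this as a single step with one saddle point. How high is that saddle point?

Each number in a solvent rests on single points at the gas-phase geometries, in electronic energy at B3LYP-D3(BJ)/def2-SVP, and is set against the gas phase; the barrier is counted from the minimum at the reactant end of the path; up to 0.5 kcal/mol counts as about the same. The calculation gives this step a barrier of 35.7 kcal/mol in the gas phase. With the conductor-like model, acetonitrile lowers the barrier by 1.3 kcal/mol; toluene lowers it by 0.7 kcal/mol. With SMD, acetonitrile lowers the barrier by 0.8 kcal/mol; toluene lowers it by 0.4 kcal/mol: the second counts as about the same as in the gas phase. The conductor-like model and SMD lie within 0.5 kcal/mol of each other in the barrier, for each solvent. The charges are IAO charges.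

The labelled atoms are the methylene carbon C9, the carbonyl carbon C1 and the three azide nitrogens N3, N6 and N4; at them C9-N3 forms, C9-C1 and N3-N6 break, C1-N3 rises to a double bond, and N6-N4 becomes the triple bond of the nitrogen molecule.

The labelled atoms bear 0.43 e less charge, whatever its sign, at the transition state than at the reactant end of the path. Of every 100 steps computed alike whose labelled atoms bear over 0.10 e less charge, signs aside, at the transition state, acetonitrile in the conductor-like model lowers the barrier in 31, leaves it about the same in 36 and raises it in 33: this step is one of the 31 with the lower barrier; in SMD acetonitrile lowers this step's barrier. With the geometries unchanged, a better level, ωB97M-V/def2-TZVP, gives this step a gas-phase barrier of 27.2 kcal/mol.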